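What actually goes on, atom by atom, in `FC(F)[CH2:6][OH:8].CC/[CH:2]=[N:7]/C>>FC(F)[CH:6]=[O:8].CC[CH2:2][NH:7]C`?

Start with what the drawing demands, and take it slowly. H6-C6 breaks and O8-H8 breaks, while H6-C2 forms and H8-N7 forms. C6-O8 rises to a double bond and C2-N7 drops to a single bond. So H6 passes from carbon to carbon, and H8 passes from oxygen to nitrogen. Look at where these atoms sit in the two molecules. In the alcohol `[OH:8][CH2:6]C(F)F`, C6 carries the difluoromethyl group, H6 and O8, and O8 carries H8. In the imine `CC/[CH:2]=[N:7]/C`, C2 carries the ethyl group and is joined to N7, and N7 carries a methyl group. On the right of the arrow stand `[O:8]=[CH:6]C(F)F` and `CC[CH2:2][NH:7]C`, with C6 joined to O8 and with C2 and N7 each holding one of the two hydrogens. As drawn, from left to right, this step is an uncatalysed transfer of two hydrogens from an alcohol to an imine.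

Now we can walk the path, and two conventions come with it. Unless something else is named, barriers are counted from the complex of the two partners and given in electronic energy, in the gas phase, at B3LYP-D3(BJ)/def2-SVP. Bond orders are Wiberg bond orders in the IAO basis and charges are IAO charges.

Your question breaks into smaller ones, and we take them one at a time, each at the place where it comes up. Where does the transition state lie? The transition state lies at 46% of the stretch of the path in which the bonds change. And how far have the four forming and breaking bonds come at that place? Early or late is judged here by the bond orders: on average the four forming and breaking bonds have come 55% of their way at the transition state (early under 40%, late over 60%), which makes it central; the place on the way, in per cent of the stretch, is a second measure. Which bonds stand where at the transition state? At the transition state, H6-C2 is less advanced than H8-N7, and at the transition state, H6-C6 is less advanced than O8-H8. H6-C6 and H6-C2 are about equally far along at the transition state, and O8-H8 and H8-N7 are about equally far along at the transition state.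

How high does the path reach? The climb comes out as a 32.2 kcal/mol barrier in electronic energy above the complex of the two partners at B3LYP-D3(BJ)/def2-SVP in the gas phase. Right beside it stands a 37.9 kcal/mol barrier in electronic energy above the complex of the two partners at ωB97M-V/def2-TZVP//B3LYP-D3(BJ)/def2-SVP in the gas phase.

Now follow H6 and H8 through the four bonds that hold them. 48% of the way along the stretch of the path in which the bonds change, the electronic energy at B3LYP-D3(BJ)/def2-SVP in the gas phase lies 32.2 kcal/mol above the complex of the two partners; H6-C2 measures 1.52 Å (bond order 0.33), H8-N7 measures 1.07 Å (0.72), H6-C6 measures 1.29 Å (0.56), O8-H8 measures 1.55 Å (0.17).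

The same two hydrogens are the ones to follow at the next point, with H6-C6 and O8-H8 as the bonds to read. 99% of the way along that stretch, the energy lies at 17.5 kcal/mol; H6-C2 measures 1.13 Å (bond order 0.84), H8-N7 measures 1.02 Å (0.87), H6-C6 measures 1.91 Å (0.07), O8-H8 measures 1.91 Å (0.04). The point at 99% of that stretch is not the path's end: its energy stands 4.4 kcal/mol above the minimum at the product end of the path. The calculation gives a reaction energy of 13.1 kcal/mol in electronic energy between the minima at the two ends of the path at B3LYP-D3(BJ)/def2-SVP in the gas phase.

Do the four bonds change together or one after the other? Along the path H6-C2 lags behind H8-N7, along the path H6-C6 lags behind H8-N7, and along the path H6-C6 lags behind O8-H8. Along the path the bonds change in one stage.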